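Start with the neighbours of the bond that turns in this molecule: `[cH:7]1[c:2]([c:5](ccc1)[Cl:8])-[n:3]1[n:6]cc2[c:9]1[cH:1]nnc2Nc1c(Cl)ccc(c1)C(=O)NC1CC1`. Around N3-C2, C9 belongs to a fused ring, N6 is bare, C5 bears a chlorine and C7 bears a hydrogen. Energies and structures come from OrbMol v2 (a neural network potential). Now read the rest of the drawing with care. The fused core joins a pyrazole ring to a pyridazine ring, and N3 and N6 are the bonded nitrogens of the pyrazole. The ring carbon bonded to C9 carries H1, and that carbon belongs to the pyridazine. The ring on the other end of the bond is a benzene ring, and Cl8 is the chlorine on C5. Further out, an amine link ties the core to another benzene ring, which carries a chlorine and a cyclopropyl amide; you can leave that arm aside for this motion. What happens here is the passage of two joined aromatic rings through a common plane. The drawing gives you atoms and bonds, and it leaves the shape for you to ask about. Who must pass whom? In the flat form C9 lines up with C7, and N6 with C5. How far apart do the ring planes stand along the way? In the starting form the angle between the two ring planes is about 65°, at the top of the barrier 1°, in the final form about 70°. The torsion C9-N3-C2-C5 measures 178° at the top of the barrier. Does the turning bond itself give way? N3-C2 passes from 1.42 Å in the starting form to 1.43 Å at the top of the barrier and to 1.42 Å in the final form. The angle N3-C2-C7 passes from 119° through 118° at the top of the barrier to 119°. How tight are the two passages? Where C9 passes C7, H1···H7 closes to 1.73 Å at the top of the barrier. At the top of the barrier, where N6 meets C5, N6···Cl8 is down to 2.83 Å. A second flat form, C9 beside C5, was left out. And what does the crossing cost you? Barriers start from the starting minimum, as gas-phase electronic energy, if nothing else is said. The path climbs a barrier of 11.2 kcal/mol in electronic energy, and the same crossing carries a barrier of 11.7 kcal/mol in free energy at 298 K, low modes treated after Grimme. The path was traced from one starting conformer. Where do you finish? The end lies 1.0 kcal/mol above the start in electronic energy. In free energy at 298 K the end lies at 0.6 kcal/mol against the start. The potential stands in for ωB97M-V in def2-TZVPD.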